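`COC(=O)c1ccc(-[c:8]2[n:2][s:5][c:9](=O)[o:7]2)cc1`

Which bonds among C8, N2, S5, C9 and O7 are broken, which gain order, and what barrier belongs to this step: `COC(=O)c1ccc(-[c:8]2[n:2][s:5][c:9](=O)[o:7]2)cc1>>COC(=O)c1ccc([C:8]#[N+:2][S-:5])cc1.O=[C:9]=[O:7]`? The step drawn here, read from left to right, is a loss of carbon dioxide from a 1,3,4-oxathiazol-2-one to a nitrile sulfide.

Two bonds break, C8-O7 and S5-C9, and no bond forms between atoms that were apart. Both broken bonds lie in the five-membered ring of the reactant, which runs from C8 to N2, on to S5, on to C9, on to O7 and back to C8. Breaking them cuts that ring at two places and divides it into two fragments, one holding C8, N2 and S5, the other holding C9 and O7. In the reactant C8 carries three neighbours: N2, O7 and a benzene ring, and that benzene ring bears a methyl ester group at the position para to C8. S5 carries two neighbours, N2 and C9. C9 carries S5, O7 and a carbonyl oxygen, and O7 bridges C9 and C8. The benzene ring and its ester group appear unchanged on both sides of the arrow, and the nitrogen-sulfur link stays in place. In the products C8-N2 is a triple bond, N2 bears a positive formal charge, and S5 ends the chain with a negative formal charge and a single neighbour. C9-O7 gains double-bond character: C9 now holds its two oxygens by double bonds, as a free molecule of carbon dioxide, and the ring is gone.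

The geometries come from B3LYP-D3(BJ)/def2-SVP; the barriers, electronic energies in the gas phase, count from the reactant at its lowest located minimum. This step's barrier reads 34.3 kcal/mol at B3LYP/def2-SVP and 34.1 kcal/mol at B3LYP-D3(BJ)/def2-SVP, a move by -0.2 kcal/mol. The class's own record, 97 steps computed alike: a median move of -0.2 kcal/mol, eight of ten from -0.4 kcal/mol to -0.1 kcal/mol: this step lies inside that span. A small median move, -0.2 kcal/mol: on a next step of this class computed alike allow for 0.2 kcal/mol around the barrier at B3LYP/def2-SVP with the median added: so near the sum came to the barrier at B3LYP-D3(BJ)/def2-SVP in eight of ten or more of these steps. Held against this step: the sum, 34.1 kcal/mol, lies 0.0 kcal/mol from the barrier at B3LYP-D3(BJ)/def2-SVP, 34.1 kcal/mol: inside the allowance. This step's barrier is better taken from ωB97M-V/def2-TZVP, which on the same geometries gives 42.1 kcal/mol.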